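Student: How high is the barrier of this step, `FC(F)(F)/C=C/[CH:3]=[CH:8]\[CH:4]=[C:6](\Cl)[CH3:1]>>FC(F)(F)/C=C/[CH2:3]/[CH:8]=[CH:4]\[C:6](Cl)=[CH2:1]`, and what does its transition state look like?

Tutor: The forecaster thought of the conjugation at once: the continuous triene on the left should be cut into a diene and an isolated alkene on the right. Before we follow that thought any further, let us read the drawing atom by atom. On the left, C1 is a methyl carbon that carries H1, and it is joined to C6, the carbon with the chlorine. C6-C4 is a double bond, C4-C8 a single bond and C8-C3 a double bond. C3 in turn is joined to a vinyl unit whose far end holds the trifluoromethyl group. On the right, C1 is the methylene end of a double bond, C3 is a saturated carbon, and the former H1 sits on C3. The chlorine stays on C6. H1-C1 breaks and H1-C3 forms. Along the chain, C1-C6 rises to a double bond, C6-C4 drops to a single bond, C4-C8 rises to a double bond, and C8-C3 drops to a single bond.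

The step drawn here, read from left to right, is a [1,5]-sigmatropic hydrogen shift.

Now back to the forecaster's line of thought. The forecaster reasoned that the chlorine would end up on a terminal alkene with one alkyl substituent fewer. It concluded that both changes should make the product less stable than the reactant. That would make the step endothermic. The forecaster assumed that the trifluoromethyl group would draw a little electron density from C3. It argued that this would not help a migrating hydrogen with partial hydridic character and should nudge the barrier up a little. The endothermicity and the lost conjugation were expected to push the barrier up as well. The forecaster inferred from the endothermicity that the transition state should be shifted toward the product. It judged that this would mean a late transition state, with the breaking bond to C1 longer than the forming bond to C3. From all this it guessed one figure for the barrier and one for each of those two lengths.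

Let us turn to the calculation, where the level is ωB97M-V/def2-TZVP//B3LYP-D3(BJ)/def2-SVP in the gas phase and the energies are given in electronic energy, unless something else is named; a barrier is counted from the reactant at its lowest located minimum. For the step as a whole it has a reaction energy in electronic energy between the separate, relaxed molecules of the two sides at ωB97M-V/def2-TZVP//B3LYP-D3(BJ)/def2-SVP in the gas phase that comes to 8.8 kcal/mol. The saddle point on the way carries a barrier of 43.7 kcal/mol in electronic energy above the reactant at its lowest located minimum at ωB97M-V/def2-TZVP//B3LYP-D3(BJ)/def2-SVP in the gas phase. The blind forecast of 40.0 kcal/mol for the barrier in electronic energy above the reactant at its lowest located minimum at ωB97M-V/def2-TZVP//B3LYP-D3(BJ)/def2-SVP in the gas phase came out 3.7 kcal/mol too low.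

Next come the two bonds to the moving hydrogen. The two ends of the path hold H1-C1 at 1.10 Å at the reactant end of the path and H1-C3 at 1.11 Å at the product end of the path. For the bond being made, the saddle point has H1-C3 at 1.46 Å at the transition state. The forecast of 1.40 Å for H1-C3 came out 0.06 Å too short, which counts as a hit. For the bond being given up, the same structure shows H1-C1 at 1.44 Å. The forecast of 1.47 Å for H1-C1 came out 0.03 Å too long, which counts as a hit.

How far has each bond come by then? The bond orders are of Wiberg's kind, in the IAO basis and the charges are IAO charges, at B3LYP-D3(BJ)/def2-SVP. The two bonds to H1 show an H1-C3 bond order of 0.44 at the transition state and an H1-C1 bond order of 0.45. Along the carbon chain the saddle point has a C1-C6 bond order of 1.42 and a C4-C8 bond order of 1.56. Next to these stand a C6-C4 bond order of 1.33 and a C8-C3 bond order of 1.26. Along the path the bonds change in one stage, and along the path H1-C1 and H1-C3 change together. H1-C3 has covered 47% of the way to its product bond order at the transition state, and H1-C1 has covered 52% of the way to its product bond order. On average the two forming and breaking bonds stand at 50% of their change in bond order. The blind forecast that the transition state would be late does not hold: the saddle point is central.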